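What can be read off the drawn structures before any number is asked for? In both members a saturated two-carbon unit meets `N=C=O`. The first member is `[H]/N=C\[CH2:4][CH3:6].O=[C:2]=[NH:5]>>[H]/N=C\[CH:4]=[CH2:6].O=[CH:2][NH2:5]`, and the second is `N#C[CH2:4][CH3:6].O=[C:2]=[NH:5]>>N#C[CH:4]=[CH2:6].O=[CH:2][NH2:5]`. C2-H4 forms and N5-H6 forms, while H4-C4 breaks and H6-C6 breaks. Between reactant and product C4-C6 rises to a double bond and N5-C2 drops to a single bond. At the transition state the reacting atoms form a ring of six atoms. The one thing that varies is the group on C4: an iminomethyl (cis) group in `[H]/N=C\[CH2:4][CH3:6]`, a cyano group in `[CH3:6][CH2:4]C#N`. It sits directly on an atom that gives up a hydrogen, and next to C6.

What would one say from this alone? The forecaster pictured H4 as leaving C4 with hydride-like character toward an electrophilic C2. It reasoned that the cyano group pulls electron density from C4, so that C4 would be a poor donor of that hydrogen. The forecaster judged the conjugation of the cyano group with the new double bond to be weak. The iminomethyl group was thought to withdraw more weakly, and its own double bond was expected to conjugate strongly with the developing C4-C6 double bond. The forecaster therefore expected the iminomethyl (cis) member to have the lower barrier, by a moderate gap.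

Before any energy, the conventions have to be known: the level is B3LYP-D3/TZVP in the gas phase and the energies are given in electronic energy, unless something else is named; a barrier is counted from the separate reactants, each as the data set optimised it on its own. The energies are the RGD1 data set's own, at B3LYP-D3/TZVP; the set assigned each saddle point to its reaction with a trained classifier and reports no path followed from any of them at a DFT level; bond orders and charges are ours, at B3LYP-D3(BJ)/def2-SVP on the data set's geometries. On which member it is: the blind forecast that the iminomethyl (cis) member would have the lower barrier holds: the barrier in electronic energy at B3LYP-D3/TZVP in the gas phase (above the separate reactants, each as the data set optimised it on its own) for the cyano member, 66.6 kcal/mol, is higher than that for the iminomethyl (cis) member, 62.1 kcal/mol. As for the size of the difference, the blind forecast of 3.0 kcal/mol for the gap by which the iminomethyl (cis) member would lie below the other, both barriers taken in electronic energy at B3LYP-D3/TZVP in the gas phase (above the separate reactants, each as the data set optimised it on its own), came out 1.5 kcal/mol too small, which counts as a hit. Stated from one member to the other, the barrier in electronic energy at B3LYP-D3/TZVP in the gas phase (above the separate reactants, each as the data set optimised it on its own) of the iminomethyl (cis) member lies 4.5 kcal/mol below that of the cyano member.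

What do the two saddle points look like? A definition is needed here: bond orders are Wiberg bond orders in the IAO basis and charges are IAO charges, at B3LYP-D3(BJ)/def2-SVP on the data set's geometries. The group stands on C4. The charge on that atom is the next thing to ask about: the charge on C4 at the transition state of the cyano member, -0.17 e, is more negative than that at the transition state of the iminomethyl (cis) member, -0.14 e. How do the bonds around the ring compare within each member? In the calculation, C2-H4, N5-H6 and H6-C6 are about equally far along at the transition state of the iminomethyl (cis) member. For the other member the computed bond orders say that at the transition state of the cyano member, H6-C6 and N5-H6 are about equally far along. How evenly do the bonds change overall? Here the synchronicity at the transition state of the cyano member, 0.92, is smaller than that at the transition state of the iminomethyl (cis) member, 0.99. Where does each saddle point stand between its two sides? By the bond orders, the transition state is central in both members. What is left unchanged by the swap of groups? The comparison finds that the two members are about the same in the mean share of their change in bond order that the four forming and breaking bonds have made, the charge on H4, the charge on C6, the charge on H6, the charge on N5 and the charge on C2, all at the transition state. What remains is where the step comes out in energy: the reaction energy in electronic energy at B3LYP-D3/TZVP in the gas phase (between the molecules of the two sides, each as the data set optimised it on its own) for the iminomethyl (cis) member, 9.9 kcal/mol, is lower than that for the cyano member, 13.7 kcal/mol.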